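How high is the barrier of the step `CC(=O)[N-:7]/[N+:3](C)=[N:6]/C(F)F.Cl[C:9]#[CH:5]>>CC(=O)[N:7]1[N:3](C)[N:6](C(F)F)[CH:5]=[C:9]1Cl`, and what does that figure depend on? The bonds to be made are N6-C5 and N7-C9, and no bond is drawn as breaking. N6-N3 drops to a single bond, and C5-C9 goes from a triple bond to a double bond. As drawn, from left to right, this step is a 1,3-dipolar cycloaddition of an azimine to an alkyne.

In the drawing, N7 carries the acetyl group and the formal negative charge, N3 carries the methyl group and the formal positive charge, and N6 carries the difluoromethyl group. On the other partner, C9 bears the chlorine and C5 bears the hydrogen. N6 therefore bonds to the hydrogen-bearing carbon and N7 to the chlorine-bearing carbon, and a ring of five atoms closes: N7, N3, N6, C5 and C9.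

The question turns on one saddle point between these structures. Which kind of energy is quoted for it? From which starting point is it counted?

What follows is electronic energy at ωB97M-V/def2-TZVP on geometries from B3LYP-D3(BJ)/def2-SVP in the gas phase wherever nothing else is named, with each barrier counted from the separated molecules. On this convention the step has a 16.0 kcal/mol barrier in electronic energy above the separated molecules at ωB97M-V/def2-TZVP//B3LYP-D3(BJ)/def2-SVP in the gas phase.

The answer now goes through the kinds of energy in turn, and the zero stays where it is. First comes a 16.8 kcal/mol barrier in electronic energy with zero-point energy above the separated molecules at ωB97M-V/def2-TZVP//B3LYP-D3(BJ)/def2-SVP in the gas phase. Then comes a 16.2 kcal/mol barrier in enthalpy above the separated molecules at ωB97M-V/def2-TZVP//B3LYP-D3(BJ)/def2-SVP in the gas phase. The step next shows a 28.4 kcal/mol barrier in free energy (harmonic, 1 atm) above the separated molecules at ωB97M-V/def2-TZVP//B3LYP-D3(BJ)/def2-SVP in the gas phase. The treatment of the low modes is the next thing to vary. It leads to a 28.6 kcal/mol barrier in free energy (low modes after Grimme, 1 atm) above the separated molecules at ωB97M-V/def2-TZVP//B3LYP-D3(BJ)/def2-SVP in the gas phase. The last thing to vary is the standard state. The standard state of a dissolved species is the reference concentration at which its free energy is quoted, and it takes the place of a reference pressure. The same saddle point then stands at a 26.5 kcal/mol barrier in free energy (harmonic, 1 M) above the separated molecules at ωB97M-V/def2-TZVP//B3LYP-D3(BJ)/def2-SVP in the gas phase. Its counterpart for the low modes is a 26.7 kcal/mol barrier in free energy (low modes after Grimme, 1 M) above the separated molecules at ωB97M-V/def2-TZVP//B3LYP-D3(BJ)/def2-SVP in the gas phase.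

Up to here every barrier starts from the separated molecules. The path itself starts elsewhere: its reactant end is a minimum of its own, in which the two partners lie side by side as one complex. That zero gives a 20.4 kcal/mol barrier in electronic energy above the complex of the two partners at ωB97M-V/def2-TZVP//B3LYP-D3(BJ)/def2-SVP in the gas phase. It also gives a 22.1 kcal/mol barrier in free energy (low modes after Grimme, 1 atm) above the complex of the two partners at ωB97M-V/def2-TZVP//B3LYP-D3(BJ)/def2-SVP in the gas phase.

How far apart do the two zeros lie? Counted from the complex of the two partners the barrier in electronic energy at B3LYP-D3(BJ)/def2-SVP in the gas phase is 7.1 kcal/mol higher than counted from the separated molecules. The depth of the complex is no sharp number here: in a double-zeta basis close partners borrow each other's basis functions, and that lowers both the complex and the transition state by a few kcal/mol against the separated molecules.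

Where does the step lead? The path ends in the ring `CC(=O)N1C(Cl)=CN(C(F)F)N1C`. The step has a reaction energy of -63.2 kcal/mol in electronic energy between the minima at the two ends of the path at ωB97M-V/def2-TZVP//B3LYP-D3(BJ)/def2-SVP in the gas phase. The step shows a reaction energy of -60.8 kcal/mol in electronic energy between the minima at the two ends of the path at B3LYP-D3(BJ)/def2-SVP in the gas phase.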